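How far have the bonds of this step changed at its transition state, and what height does that change take? The reaction as drawn is `O=CC[C:8](CC=O)=[O+:5][O-:7].CC(C)[OH:9]>>CC(C)[O:9][C:8](CC=O)(CC=O)[O:5][OH:7]`. As drawn, from left to right, this step is an addition of the O-H bond of a single water or alcohol molecule across a carbonyl oxide, computed in the gas phase. Partner A is `O=CC[C:8](CC=O)=[O+:5][O-:7]`, which bears O5, O7 and C8, and partner B is `CC(C)[OH:9]`, which bears H9 and O9. On C8 of partner A stand two methylene groups, each carrying an aldehyde group. C8 is double-bonded to O5, which bears a formal positive charge and is joined to O7, which bears a formal negative charge. In partner B, O9 carries H9 and an isopropyl group. Two bonds form, C8-O9 and O7-H9, and one breaks, O9-H9, while C8-O5 drops to a single bond. H9 thus passes from O9 to O7. Does the path split this change into separate stages? The path runs in one stage, and along the path O7-H9 and O9-H9 change together.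

How long are the bonds at the saddle point? The optimised structure has 2.00 Å for C8-O9 and 1.42 Å for O7-H9 and 1.09 Å for O9-H9 at the transition state. The two ends of the path frame these values with an O9-H9 distance of 0.99 Å at the reactant end of the path and a C8-O9 distance of 1.41 Å at the product end of the path. How far has each bond come? By bond order is meant the Wiberg bond order in the IAO basis, by charge the IAO charge, at B3LYP-D3(BJ)/def2-SVP. The structure carries C8-O9 with a bond order of 0.35 at the transition state, O7-H9 with a bond order of 0.30 and O9-H9 with a bond order of 0.58. In terms of progress, C8-O9 has covered 35% of the way to its product bond order, and at the transition state, O7-H9 and O9-H9 are about equally far along. Over all three, the three forming and breaking bonds have made 28% of their change in bond order on average at the transition state, and the saddle point is early.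

Which partner gives electrons? At the saddle point, partner B has given up 0.07 e of charge at the transition state, and partner A has taken up 0.07 e of charge at the transition state. Among the frontier orbitals, the gap from the HOMO of partner A to the LUMO of partner B at B3LYP-D3(BJ)/def2-SVP, 7.7 eV, is larger than the gap from the HOMO of partner B to the LUMO of partner A at B3LYP-D3(BJ)/def2-SVP, 5.0 eV.

What does it cost to bend each partner into shape, and what is returned? Here the level is ωB97M-V/def2-TZVP//B3LYP-D3(BJ)/def2-SVP in the gas phase, energies are told in electronic energy and a barrier is measured from the complex of the two partners, save where something else is named. In the calculation, the electronic distortion energy of partner B at B3LYP-D3(BJ)/def2-SVP in the gas phase, 7.4 kcal/mol, is smaller than that of partner A, 18.1 kcal/mol. Against this distortion stands an electronic interaction energy of -34.7 kcal/mol between the two distorted partners at the transition state at B3LYP-D3(BJ)/def2-SVP in the gas phase. How high is the step, and where does it end? The calculation puts the step at a barrier that comes to 7.2 kcal/mol above the complex of the two partners, in electronic energy at ωB97M-V/def2-TZVP//B3LYP-D3(BJ)/def2-SVP in the gas phase. The path closes with a reaction energy that comes to -31.7 kcal/mol between the minima at the two ends of the path, in electronic energy at ωB97M-V/def2-TZVP//B3LYP-D3(BJ)/def2-SVP in the gas phase.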